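`C/[C:3](N[C:9](=O)[C:2]#N)=[CH:7]/N`

Two bonds have to be made here, C9-C3 and C7-C2, and one has to be broken, C9-C2. The starting material is `C/[C:3](N[C:9](=O)[C:2]#N)=[CH:7]/N`. In it the carbonyl carbon C9 carries the cyano carbon C2 and is tied through the amide nitrogen to C3. C3 bears a methyl group and is drawn with a double bond to C7, the carbon that holds the free amino group.

The product is `C[C:3]1([CH:7](N)[C:2]#N)N[C:9]1=O`. Reading the two drawings side by side, the cyano group leaves the carbonyl carbon and ends up on C7, while C9 attaches itself to C3. C3-C7 drops to a single bond. C9, C3 and the amide nitrogen then make up a three-membered ring in the product, with the carbonyl oxygen still on C9. At the saddle point the reacting atoms C9, C3, C7 and C2 form a ring of four atoms. All the structures, the saddle point and the minima on both sides of it, were optimised at B3LYP-D3(BJ)/def2-SVP in the gas phase. The other levels were applied to those same structures.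

A chemist who wants to use such a result has practical questions. How high is the climb for moving a cyano group across in this way? What number does each level put on it? How far does the answer depend on the level named beside it?

A word on conventions comes before any energy: unless something else is named, an energy here is an electronic energy at B3LYP-D3(BJ)/def2-SVP in the gas phase, and a barrier is counted from the minimum at the reactant end of the path.

For the climb itself, the geometry's own level yields a barrier in electronic energy above the minimum at the reactant end of the path at B3LYP-D3(BJ)/def2-SVP in the gas phase that comes to 87.2 kcal/mol. With the dispersion term left off, the result is a barrier in electronic energy above the minimum at the reactant end of the path at B3LYP/def2-SVP//B3LYP-D3(BJ)/def2-SVP in the gas phase that comes to 89.1 kcal/mol. The third level returns a barrier in electronic energy above the minimum at the reactant end of the path at ωB97M-V/def2-TZVP//B3LYP-D3(BJ)/def2-SVP in the gas phase that comes to 84.4 kcal/mol.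

What does the product cost against the starting material? The geometry's own level has a reaction energy of 31.0 kcal/mol in electronic energy between the minima at the two ends of the path at B3LYP-D3(BJ)/def2-SVP in the gas phase. The same functional taken by itself has a reaction energy of 32.2 kcal/mol in electronic energy between the minima at the two ends of the path at B3LYP/def2-SVP//B3LYP-D3(BJ)/def2-SVP in the gas phase. The third level comes to a reaction energy of 25.4 kcal/mol in electronic energy between the minima at the two ends of the path at ωB97M-V/def2-TZVP//B3LYP-D3(BJ)/def2-SVP in the gas phase.

Now the shifts in the barrier, in the same order. As for the dispersion term, at B3LYP-D3(BJ)/def2-SVP, in electronic energy, the D3(BJ) dispersion term lowers the barrier, counted from the minimum at the reactant end of the path, by 1.8 kcal/mol. As for the third level, going from B3LYP-D3(BJ)/def2-SVP to ωB97M-V/def2-TZVP//B3LYP-D3(BJ)/def2-SVP, in electronic energy in the gas phase, lowers the barrier, counted from the minimum at the reactant end of the path, by 2.9 kcal/mol.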